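`C[C:2](=[N:7]\O)/[C:5](C)=[CH:3]/N`

One bond has to be made here: C3-N7 forms. Nothing is broken outright. The starting material `C[C:2](=[N:7]\O)/[C:5](C)=[CH:3]/N` carries an oxime nitrogen, N7, doubly bonded to C2. C2 is joined to C5, and C5 is doubly bonded to C3, the carbon that bears the amino group. When N7 reaches across to C3, the chain closes to `C[C:2]1=[C:5](C)[CH:3](N)[N:7]1O`, a four-membered ring as drawn. The rest is a reshuffle of double bonds along the chain. C5-C3 drops to a single bond. C2-C5 rises to a double bond. C2-N7 drops to a single bond. N7 keeps its hydroxyl group throughout, and C2 and C5 keep their methyl groups.

At the saddle point the reacting atoms C2, C5, C3 and N7 form a ring of four atoms.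

As somebody who makes compounds and only reads calculations, I have three plain questions. How high is the climb to that saddle point? Where does the closed ring lie against the open chain? And how does the answer depend on the level that is asked?

A word on the bookkeeping comes before any energy: what follows is electronic energy at B3LYP-D3(BJ)/def2-SVP in the gas phase wherever nothing else is named, with each barrier counted from the minimum at the reactant end of the path. The saddle point and the minima on both sides of it were optimised at that level, and every other level is a single point on those same structures.

For the ring closure the calculation finds a 30.4 kcal/mol barrier in electronic energy above the minimum at the reactant end of the path at B3LYP-D3(BJ)/def2-SVP in the gas phase. The closed product comes with a reaction energy of 21.0 kcal/mol in electronic energy between the minima at the two ends of the path at B3LYP-D3(BJ)/def2-SVP in the gas phase.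

What does the dispersion term contribute? With it left out, the result is a 29.9 kcal/mol barrier in electronic energy above the minimum at the reactant end of the path at B3LYP/def2-SVP//B3LYP-D3(BJ)/def2-SVP in the gas phase. For the two ends of the path this level has a reaction energy of 20.3 kcal/mol in electronic energy between the minima at the two ends of the path at B3LYP/def2-SVP//B3LYP-D3(BJ)/def2-SVP in the gas phase. As for the size of the term, at B3LYP-D3(BJ)/def2-SVP, in electronic energy, the D3(BJ) dispersion term moves the barrier, counted from the minimum at the reactant end of the path, by 0.5 kcal/mol, which counts as about the same.

Next comes the remaining level of the set. Here the computed result is a 31.0 kcal/mol barrier in electronic energy above the minimum at the reactant end of the path at ωB97M-V/def2-TZVP//B3LYP-D3(BJ)/def2-SVP in the gas phase. The product end comes with a reaction energy of 17.3 kcal/mol in electronic energy between the minima at the two ends of the path at ωB97M-V/def2-TZVP//B3LYP-D3(BJ)/def2-SVP in the gas phase. How does the climb compare with the one I began with? Going from B3LYP-D3(BJ)/def2-SVP to ωB97M-V/def2-TZVP//B3LYP-D3(BJ)/def2-SVP, in electronic energy in the gas phase, moves the barrier, counted from the minimum at the reactant end of the path, by 0.6 kcal/mol, which counts as about the same.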